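Which groups sit on the reacting atoms can be read from the drawing, `C[Si-:3](C)[S@@H+:4]C1(c2c(F)c(F)c(F)c(F)c2F)CC1>>C[SiH:3](C)[S:4]C1(c2c(F)c(F)c(F)c(F)c2F)CC1`.

The step drawn here, read from left to right, is a shift of a hydrogen from sulfur to silicon in the Lewis adduct of a silylene with a single thiol molecule, the second half of the insertion into the S-H bond, computed in the gas phase.

What stands on silicon? Si3 carries two methyl groups and S4, three neighbours in all, and the drawing places a formal negative charge on it. This is the dimethylsilylene part of the reactant.

What stands on sulfur? S4 carries Si3, H4 and a carbon of a cyclopropane ring, and the drawing places a formal positive charge on it.

What lies next to sulfur? The ring carbon bonded to S4 also bears a pentafluorophenyl group, with fluorine on all five free positions of the six-membered ring, two of them on the carbons adjacent to the linking carbon. The other two members of the three-membered ring are methylene groups. The thiol part of the adduct is a cyclopropanethiol with the pentafluorophenyl group on its sulfur-bearing carbon.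

Which bonds change? Si3-H4 forms and S4-H4 breaks, as H4 passes from S4 to Si3.

What is the product? Si3 has four neighbours in it: two methyl groups, the former H4 and S4. S4 has two: Si3 and the ring carbon. Neither atom bears a formal charge, and the product is a neutral sulfide with a dimethylsilyl group on sulfur.

One level serves throughout, B3LYP-D3(BJ)/def2-SVP, and the energies are electronic; the geometries are those optimised in the gas phase, and a solvent model enters by single-point energies on them; barriers are heights above the reactant at its lowest located minimum. This step's barrier is 10.1 kcal/mol in the gas phase and 12.9 kcal/mol in a conductor-like polarizable continuum model of acetonitrile, and the shift is +2.8 kcal/mol. Looking at all 141 counted steps of this class, a median shift of +3.7 kcal/mol is found, and a span of +2.8 kcal/mol to +4.6 kcal/mol for eight of ten; this step belongs to those counted and lies at the lower edge of that span. For a further step that belongs to this class, the estimate of the barrier in the conductor-like model of acetonitrile is the value in the gas phase plus 3.7 kcal/mol, the margin being 0.9 kcal/mol (so far does the span reach from its median); such a margin leaves the continuum model's own error aside. This step's barrier by the rule is 10.1 kcal/mol plus 3.7 kcal/mol, which is 13.8 kcal/mol; the calculation in the conductor-like model of acetonitrile gives 12.9 kcal/mol; the two lie 0.9 kcal/mol apart, inside the margin; without the 3.7 kcal/mol of the rule the gap is 2.8 kcal/mol.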